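Start with what struck the forecaster on seeing this reaction: `c1c([C@]([O-:1])([NH+:7]2CCCC2)OCC(F)(F)F)c(-c2ccc(cc2)S(=O)(N2CCc3c2ccc(Cl)c3)=O)ccc1Cl.[O:2]=[c:5]1cccc[nH:3]1>>c1(Cl)cc(c(cc1)-c1ccc(S(=O)(=O)N2CCc3cc(ccc23)Cl)cc1)[C@]([OH:1])([N:7]1CCCC1)OCC(F)(F)F.[c:5]1(cccc[n:3]1)[OH:2]`. The forecaster reasoned that the separated charges on O1 and N7 would be poorly stabilised in the gas phase. It thought the substrate should be a high-energy species.

The step is a proton relay through 2-pyridone that turns a zwitterionic tetrahedral adduct into the neutral form.

You have no numbers yet, only the drawing, so read it with me. What does the substrate hold? One carbon bears O1, with its negative charge, and N7, with its positive charge and H7, and the same carbon also bears the trifluoroethoxy group. In the pyridone, H3 stands on N3 and O2 is double-bonded to C5. Two bonds form, O1-H3 and H7-O2, and two break, N7-H7 and N3-H3. O2-C5 turns into a single bond. In the products the former H3 stands on O1 and the former H7 stands on O2.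

What did the forecaster make of that drawing? The forecaster reasoned that the trifluoroethoxy group would weaken the basicity of O1 somewhat. It expected O1 to remain a very strong base towards H3. The forecaster judged that the ammonium should be fairly acidic. The forecaster assumed that little heavy-atom reorganisation would be needed. The forecaster argued that zero-point loss in the moving protons should bring the free-energy barrier down further.

And the two bonds to H7? The forecaster reasoned that O1 was the strongest base present, so H3 should move first. It pictured O2 becoming more basic and pulling on H7. The forecaster expected H7 in flight, closer to N7 than to O2. It expected N7-H7 to be stretched and H7-O2 to be the longer of the two at the saddle point. You will meet its three figures beside the calculated values.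

How high is the barrier, then?

The source of both energies and geometries is a neural network potential, OrbMol v2. Gas-phase free energy (low modes after Grimme, at 298 K and 1 atm) is meant, measured from the minimum at the start of the path; in that minimum the molecules form one complex.

The step comes out with a 1.9 kcal/mol barrier. The blind guess of 3.0 kcal/mol for the barrier ended up 1.1 kcal/mol too high. For the step as a whole you get a -1.7 kcal/mol reaction energy, between the minima at either end, with the products together as one complex. Only one starting arrangement and conformer of the partners was followed.

Now the geometry. Where does H3 stand? The computation gives an N3-H3 length of 1.05 Å at the reactant end of the path. Next comes N3-H3 measuring 1.34 Å in the transition state, beside an O1-H3 separation of 1.15 Å at the saddle. Then you have O1-H3 measuring 0.99 Å at the product end.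

The Wiberg bond orders were computed with GFN2-xTB. How far have the bonds to H3 changed? You read an O1-H3 bond order of 0.50 at the saddle and an N3-H3 bond order of 0.36. The bonds to H7 show an N7-H7 bond order of 0.69 and an H7-O2 bond order of 0.19. In the pyridone ring you find an O2-C5 bond order of 1.37.

That leaves the lengths around H7. Look at the bond that breaks at N7: you have N7-H7 at 1.04 Å at the path's reactant end, and then N7-H7 measuring 1.10 Å at the saddle point. The forecast of 1.20 Å for N7-H7 turned out 0.10 Å too long. Set against the other breaking bond, N3-H3 at the saddle point, 1.34 Å, is longer than N7-H7, 1.10 Å.

What about the bond that forms at O2? The calculation offers H7-O2 measuring 1.00 Å in the path's last minimum, and beside it stands H7-O2 measuring 1.49 Å at the transition state. The forecast of 1.36 Å for H7-O2 turned out 0.13 Å too short. The potential was built to copy ωB97M-V in def2-TZVPD. The energy of the saddle point was lowered by three tenths of a kcal/mol, a shift fitted to DFT on similar steps.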